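Take this reaction and look at what sits on the reacting atoms: `CS(=O)(=O)[N:4]=[N+:8]=[N-:6].CCOC[C:1]#[CH:3]>>CCOC[c:1]1[n:4](S(C)(=O)=O)[n:8][n:6][cH:3]1`. On the azide, N4 carries the methanesulfonyl group and N6 is the free end. On the alkyne, C1 carries the ethoxymethyl arm and C3 carries a hydrogen. Which bonds must form? N4-C1 forms and N6-C3 forms. The product holds a five-membered ring of three nitrogens and two carbons.

As drawn, from left to right, this step is a 1,3-dipolar cycloaddition of an azide to an alkyne.

What would you expect from these structures alone? The forecaster reasoned that the methanesulfonyl group would pull electron density out of the azide and lower its empty orbital, which should lower the barrier. The forecaster judged that N6 would be the more natural partner for C1. It reasoned that the groups on N4 and C1 would stand on neighbouring ring atoms and cost some of that gain. The forecaster concluded that gain and cost would roughly balance. For the driving force, the forecaster reasoned that two new sigma bonds and the new ring would supply it. It expected the sulfonyl group to weaken the product by drawing density from the ring nitrogen, and the neighbouring groups should weaken it further.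

So how high is the climb? Here the level is ωB97M-V/def2-TZVP//B3LYP-D3(BJ)/def2-SVP in the gas phase, energies are told in electronic energy and a barrier is measured from the separated molecules, save where something else is named. The calculation gives a barrier that comes to 18.8 kcal/mol in electronic energy above the separated molecules at ωB97M-V/def2-TZVP//B3LYP-D3(BJ)/def2-SVP in the gas phase. The blind forecast of 20.0 kcal/mol for the barrier in electronic energy above the separated molecules at ωB97M-V/def2-TZVP//B3LYP-D3(BJ)/def2-SVP in the gas phase proved 1.2 kcal/mol too high, which counts as a hit.

Now change the kind of energy. What do you get once zero-point energy enters? You get a barrier that comes to 20.0 kcal/mol in electronic energy with zero-point energy above the separated molecules at ωB97M-V/def2-TZVP//B3LYP-D3(BJ)/def2-SVP in the gas phase. Take enthalpy next, and you have a barrier that comes to 19.4 kcal/mol in enthalpy above the separated molecules at ωB97M-V/def2-TZVP//B3LYP-D3(BJ)/def2-SVP in the gas phase.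

The free energy of activation is the difference in free energy between the saddle point and the separated molecules, the quantity that enters a rate expression. For this step it stands as a barrier that comes to 33.5 kcal/mol in free energy (harmonic, 1 atm) above the separated molecules at ωB97M-V/def2-TZVP//B3LYP-D3(BJ)/def2-SVP in the gas phase. Treat the low modes differently and you find a barrier that comes to 34.1 kcal/mol in free energy (low modes after Grimme, 1 atm) above the separated molecules at ωB97M-V/def2-TZVP//B3LYP-D3(BJ)/def2-SVP in the gas phase. And the standard state? Change it and you have a barrier that comes to 31.7 kcal/mol in free energy (harmonic, 1 M) above the separated molecules at ωB97M-V/def2-TZVP//B3LYP-D3(BJ)/def2-SVP in the gas phase. Its partner is a barrier that comes to 32.2 kcal/mol in free energy (low modes after Grimme, 1 M) above the separated molecules at ωB97M-V/def2-TZVP//B3LYP-D3(BJ)/def2-SVP in the gas phase.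

Next, keep the geometries and change the level. With the saddle point and the minima on both sides kept as optimised at B3LYP-D3(BJ)/def2-SVP, the barrier in electronic energy above the separated molecules in the gas phase comes to 9.5 kcal/mol at B3LYP-D3(BJ)/def2-SVP, 14.6 kcal/mol at M06-2X/6-31G(d), 16.8 kcal/mol at ωB97X-D/6-311+G(d,p), 21.0 kcal/mol at ωB97X-D/def2-TZVP and 18.8 kcal/mol at ωB97M-V/def2-TZVP. Set each against the geometry's own level. From B3LYP-D3(BJ)/def2-SVP to M06-2X/6-31G(d)//B3LYP-D3(BJ)/def2-SVP the barrier, counted from the separated molecules, rises by 5.1 kcal/mol; both barriers are in electronic energy in the gas phase. From B3LYP-D3(BJ)/def2-SVP to ωB97X-D/6-311+G(d,p)//B3LYP-D3(BJ)/def2-SVP the barrier, counted from the separated molecules, rises by 7.3 kcal/mol; both barriers are in electronic energy in the gas phase. From B3LYP-D3(BJ)/def2-SVP to ωB97X-D/def2-TZVP//B3LYP-D3(BJ)/def2-SVP the barrier, counted from the separated molecules, rises by 11.5 kcal/mol; both barriers are in electronic energy in the gas phase.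

What about a continuum around the molecules? Going from the gas phase to a conductor-like polarizable continuum model of toluene at B3LYP-D3(BJ)/def2-SVP, in electronic energy, raises the barrier, counted from the separated molecules, by 2.1 kcal/mol. Going from the gas phase to the SMD (solvation model based on density) continuum model of toluene at B3LYP-D3(BJ)/def2-SVP, in electronic energy, moves the barrier, counted from the separated molecules, by 0.8 kcal/mol: the two values count as about the same. Going from the gas phase to a conductor-like polarizable continuum model of acetonitrile at B3LYP-D3(BJ)/def2-SVP, in electronic energy, raises the barrier, counted from the separated molecules, by 3.7 kcal/mol. Going from the gas phase to the SMD (solvation model based on density) continuum model of acetonitrile at B3LYP-D3(BJ)/def2-SVP, in electronic energy, raises the barrier, counted from the separated molecules, by 2.4 kcal/mol.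

Where does the step lead? The path closes with a reaction energy of -60.8 kcal/mol in electronic energy between the minima at the two ends of the path at ωB97M-V/def2-TZVP//B3LYP-D3(BJ)/def2-SVP in the gas phase. The geometry's own level gives a reaction energy of -59.8 kcal/mol in electronic energy between the minima at the two ends of the path at B3LYP-D3(BJ)/def2-SVP in the gas phase. The separated molecules show a reaction energy of -67.0 kcal/mol in electronic energy between the separate, relaxed molecules of the two sides at ωB97M-V/def2-TZVP//B3LYP-D3(BJ)/def2-SVP in the gas phase. The blind forecast of -55.0 kcal/mol for the reaction energy in electronic energy between the separate, relaxed molecules of the two sides at ωB97M-V/def2-TZVP//B3LYP-D3(BJ)/def2-SVP in the gas phase proved 12.0 kcal/mol too high.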